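`C[C@@:5]12C[C@H](C(=O)C(F)(F)F)[C@@H:4]([CH:8]=[N:1]1)[N:3]=[N:9]2`

The bridgehead C5 carries a methyl group and a ring methylene, while the bridgehead C4 carries one hydrogen and stands next to the ring carbon that bears the trifluoroacetyl group. Three two-atom bridges join C4 and C5: the azo bridge of N3 and N9, the imine bridge of C8 and N1, and the saturated bridge of the methylene and the substituted carbon. The step is drawn as `C[C@@:5]12C[C@H](C(=O)C(F)(F)F)[C@@H:4]([CH:8]=[N:1]1)[N:3]=[N:9]2>>C[C:5]1=[N:1][CH:8]=[CH:4][C@@H](C(=O)C(F)(F)F)C1.[N:3]#[N:9]`. The step drawn here, read from left to right, is a retro-Diels-Alder loss of dinitrogen from the bicyclic adduct of an azine and an alkene. C5-N9 and N3-C4 break, and N3 and N9 leave as dinitrogen. C5-N1 rises to a double bond, C4-C8 rises to a double bond, and C8-N1 drops to a single bond. The forecaster reasoned that C5-N9 and N3-C4 would break in one synchronous motion with no intermediate. The forecaster judged that the methyl group on C5 should slightly stabilise the developing double-bond character. The trifluoroacetyl group was thought to act only through inductive withdrawal, since it would stand out of conjugation. The forecaster thought that this withdrawal should make the loss of dinitrogen slightly easier. The forecaster argued that the imine bridge should assist the fragmentation less than an alkene bridge would. The forecaster concluded that the barrier should lie close to that of the hydrocarbon-type parent. The forecaster expected the new nitrogen-nitrogen triple bond and the opening of the bicyclic framework to carry the reaction energy. The forecaster reasoned that trading two carbon-nitrogen single bonds for one carbon-carbon pi bond should offset part of this. Conjugation between the imine and the new double bond should help the product as well.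

For the energies of this step, barriers are counted from the reactant at its lowest located minimum; unless something else is named they are given in electronic energy, in the gas phase, at ωB97M-V/def2-TZVP//B3LYP-D3(BJ)/def2-SVP. As for the height of the saddle point, the calculation finds a barrier in electronic energy above the reactant at its lowest located minimum at ωB97M-V/def2-TZVP//B3LYP-D3(BJ)/def2-SVP in the gas phase that comes to 10.1 kcal/mol. The blind forecast of 35.0 kcal/mol for the barrier in electronic energy above the reactant at its lowest located minimum at ωB97M-V/def2-TZVP//B3LYP-D3(BJ)/def2-SVP in the gas phase was 24.9 kcal/mol too high. Zero-point motion brings in a barrier in electronic energy with zero-point energy above the reactant at its lowest located minimum at ωB97M-V/def2-TZVP//B3LYP-D3(BJ)/def2-SVP in the gas phase that comes to 8.2 kcal/mol. The thermal terms then give a barrier in enthalpy above the reactant at its lowest located minimum at ωB97M-V/def2-TZVP//B3LYP-D3(BJ)/def2-SVP in the gas phase that comes to 8.5 kcal/mol. Next on the ladder stands a barrier in free energy (harmonic, 1 atm) above the reactant at its lowest located minimum at ωB97M-V/def2-TZVP//B3LYP-D3(BJ)/def2-SVP in the gas phase that comes to 8.1 kcal/mol. The treatment of low modes after Grimme gives each vibration an entropy between that of a harmonic oscillator and that of a free rotor, closer to the rotor the softer the vibration, and keeps zero-point energy and enthalpy harmonic. With that treatment the step shows a barrier in free energy (low modes after Grimme, 1 atm) above the reactant at its lowest located minimum at ωB97M-V/def2-TZVP//B3LYP-D3(BJ)/def2-SVP in the gas phase that comes to 8.0 kcal/mol. At the other standard state the same treatment gives a barrier in free energy (low modes after Grimme, 1 M) above the reactant at its lowest located minimum at ωB97M-V/def2-TZVP//B3LYP-D3(BJ)/def2-SVP in the gas phase that comes to 8.0 kcal/mol. The harmonic counterpart there is a barrier in free energy (harmonic, 1 M) above the reactant at its lowest located minimum at ωB97M-V/def2-TZVP//B3LYP-D3(BJ)/def2-SVP in the gas phase that comes to 8.1 kcal/mol. The step as a whole has a reaction energy of -37.4 kcal/mol in electronic energy between the separate, relaxed molecules of the two sides at ωB97M-V/def2-TZVP//B3LYP-D3(BJ)/def2-SVP in the gas phase. The blind forecast of -45.0 kcal/mol for the reaction energy in electronic energy between the separate, relaxed molecules of the two sides at ωB97M-V/def2-TZVP//B3LYP-D3(BJ)/def2-SVP in the gas phase was 7.6 kcal/mol too low.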